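How does `CC(=O)[N-:8][N+:4](C)=[CH2:5].C[CH:2]=[CH2:1]>>CC(=O)[N:8]1[N:4](C)[CH2:5][CH2:1][C@@H:2]1C` run, and how high is its barrier?

Start with the bonds that have to change. Two new bonds have to be made, C5-C1 and N8-C2. As drawn, no bond breaks outright: C5-N4 drops to a single bond, and C1-C2 drops to a single bond.

Now see where those atoms sit. In `[CH2:5]=[N+:4](C)[N-:8]C(C)=O` three heavy atoms form a chain: N8, N4 and C5. N8 bears the negative formal charge and an acetyl group. N4 bears the positive formal charge and a methyl group, and it is doubly bonded to C5, a methylene end. So the two ends of the chain are N8 and C5, with N4 in the middle.

The partner `[CH2:1]=[CH:2]C` offers a carbon-carbon double bond with two different ends. C1 is the methylene end, and C2 bears a methyl group and one hydrogen.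

Put the two partners side by side and pair the ends as the reaction is drawn: C5 joins C1, and N8 joins C2. These two links tie the chain of three atoms to the pair of carbons, so a ring closes. Walk around it in the product `CC(=O)[N:8]1[C@@H:2](C)[CH2:1][CH2:5][N:4]1C`: N8, N4, C5, C1, C2, and back to N8. That is a five-membered ring.

Both formal charges are gone in the product as drawn. N8 is a neutral nitrogen that keeps its acetyl group, and N4 is a neutral nitrogen that keeps its methyl group. The nitrogen-nitrogen bond stays in the ring. C2 now carries its methyl group, one hydrogen, N8 and C1, and the product is drawn with one configuration at this stereocentre.

Here C5-C1 and N8-C2 form in the same step, through a transition state of endo shape.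

Energies are electronic, at B3LYP-D3(BJ)/def2-SVP; the barrier is counted from the complex of the two partners; each number in a solvent rests on single points at the gas-phase geometries and is set against the gas phase; 0.5 kcal/mol or less counts as about the same.

The calculation finds a barrier of 9.4 kcal/mol in the gas phase for this step.

The conductor-like model raises the barrier by 0.4 kcal/mol in acetonitrile and raises it by 0.2 kcal/mol in toluene: both count as about the same as in the gas phase.

SMD leaves the barrier unchanged to the tenth of a kcal/mol in acetonitrile and lowers it by 0.4 kcal/mol in toluene: both count as about the same as in the gas phase.

Between the conductor-like model and SMD the barrier differs most for toluene: by 0.6 kcal/mol, SMD's being the lower.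

Charges are IAO charges.

The labelled atoms are N8, N4, C5, C1 and C2 as drawn, and at them C5-C1 and N8-C2 form, and C5-N4 and C1-C2 each drop to a single bond.

Signs aside, the labelled atoms bear 0.22 e less charge at the transition state than at the reactant end of the path.

In every 100 steps computed alike whose labelled atoms bear over 0.10 e less charge, signs aside, at the transition state, acetonitrile in the conductor-like model lowers the barrier in 31, raises it in 33 and leaves it about the same in 36: this step belongs to the 36 with about the same barrier; in SMD acetonitrile leaves this step's barrier about the same.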